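Take the sulfur atoms one by one, as drawn in `C[S-:3].CC(C)[S:1][S:2]C>>C[S:3][S:2]C.CC(C)[S-:1]`. S3 carries a methyl group and the negative charge. S2 carries a methyl group as well, and it is bonded to S1. S1 carries the isopropyl group, with its branched carbon joined straight to sulfur. Now read the two sides against each other. S3-S2 forms and S2-S1 breaks. The disulfide on the right therefore has a methyl group at each end, and the negative charge sits on S1, next to the isopropyl group. You count one negative charge on each side.

As drawn, from left to right, this step is a thiol-disulfide exchange, in which a thiolate attacks one sulfur of a disulfide and the other sulfur leaves as a thiolate. This calculation treats one thiolate anion and one disulfide in a continuum model of the solvent, with no explicit solvent molecule and with no thiol or added base.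

So what would you expect from the structures alone? The forecaster expected two costs on the way up: the thiolate would have to give up part of its solvation, and S2-S1 would have to stretch while S3-S2 formed. It thought the methyl group on S2 would leave little in the way of S3. The forecaster thought the isopropyl group on S1 would matter less for that approach, since S1 would be the leaving sulfur. The forecaster argued that the continuum would stabilise the charged thiolate in the separated state more than the diffuse transition state. That should add to the electronic barrier.

And the two sides of the step? The forecaster reasoned that the type of disulfide bond would stay the same. It reasoned that the energy difference would come from the two thiolates. It thought the isopropyl group would release electrons slightly better than methyl and would stabilise the charge on sulfur a little less. It expected the polarizability of the larger group to make up part of that. The forecaster concluded that the step should be very slightly uphill.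

Now for the energies. The level is ωB97M-V/def2-TZVP//B3LYP-D3(BJ)/ma-def2-SVP (with p functions on hydrogen) in a conductor-like polarizable continuum model of water and the energies are given in electronic energy, unless something else is named; a barrier is counted from the separated molecules; the geometries were optimised in that medium too.

How high is the saddle point? The calculation gives a barrier of 10.7 kcal/mol in electronic energy above the separated molecules at ωB97M-V/def2-TZVP//B3LYP-D3(BJ)/ma-def2-SVP (with p functions on hydrogen) in a conductor-like polarizable continuum model of water. The blind forecast of 13.0 kcal/mol for the barrier in electronic energy above the separated molecules at ωB97M-V/def2-TZVP//B3LYP-D3(BJ)/ma-def2-SVP (with p functions on hydrogen) in a conductor-like polarizable continuum model of water lies 2.3 kcal/mol over the calculated value.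

Now ask where the count starts. Two partners can be counted apart, or from the complex that they form. Take that second zero and you read a barrier of 13.4 kcal/mol in electronic energy above the complex of the two partners at ωB97M-V/def2-TZVP//B3LYP-D3(BJ)/ma-def2-SVP (with p functions on hydrogen) in a conductor-like polarizable continuum model of water. Both numbers describe one saddle point. How far apart do the two zeros lie? Counted from the complex of the two partners the barrier in electronic energy at B3LYP-D3(BJ)/ma-def2-SVP (with p functions on hydrogen) in a conductor-like polarizable continuum model of water is 2.2 kcal/mol higher than counted from the separated molecules. The depth of the complex is no sharp number here: in a double-zeta basis close partners borrow each other's basis functions, and that lowers both the complex and the transition state by a few kcal/mol against the separated molecules.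

Now return to the separated molecules and vary the method. What does each one give? Keeping the structures of the saddle point and of the minima on both sides as B3LYP-D3(BJ)/ma-def2-SVP (with p functions on hydrogen) gave them, the barrier in electronic energy above the separated molecules in a conductor-like polarizable continuum model of water is 3.8 kcal/mol at B3LYP-D3(BJ)/ma-def2-SVP (with p functions on hydrogen), 4.9 kcal/mol at B3LYP-D3(BJ)/def2-TZVP, 6.0 kcal/mol at PBE0-D3(BJ)/def2-TZVP, 12.6 kcal/mol at ωB97X-D/def2-TZVP and 10.7 kcal/mol at ωB97M-V/def2-TZVP.

Last, where does the step lead? The calculation finds a reaction energy in electronic energy between the separate, relaxed molecules of the two sides at ωB97M-V/def2-TZVP//B3LYP-D3(BJ)/ma-def2-SVP (with p functions on hydrogen) in a conductor-like polarizable continuum model of water that comes to 0.3 kcal/mol. The blind forecast of 1.0 kcal/mol for the reaction energy in electronic energy between the separate, relaxed molecules of the two sides at ωB97M-V/def2-TZVP//B3LYP-D3(BJ)/ma-def2-SVP (with p functions on hydrogen) in a conductor-like polarizable continuum model of water lies 0.7 kcal/mol over the calculated value and counts as a hit. The path has a reaction energy in electronic energy between the minima at the two ends of the path at ωB97M-V/def2-TZVP//B3LYP-D3(BJ)/ma-def2-SVP (with p functions on hydrogen) in a conductor-like polarizable continuum model of water that comes to 0.2 kcal/mol. The same path also has a reaction energy in electronic energy between the minima at the two ends of the path at B3LYP-D3(BJ)/ma-def2-SVP (with p functions on hydrogen) in a conductor-like polarizable continuum model of water that comes to 1.7 kcal/mol.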